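`COB(OC)[C:5]1=[CH:10][C@H:7]2[O:3][C:2](=O)[C@:8]1(C(F)(F)F)[CH:4]=[CH:9]2>>O=[C:2]=[O:3].COB(OC)[c:5]1[c:8](C(F)(F)F)[cH:4][cH:9][cH:7][cH:10]1`

`COB(OC)[C:5]1=[CH:10][C@H:7]2[O:3][C:2](=O)[C@:8]1(Cl)[CH:4]=[CH:9]2>>O=[C:2]=[O:3].COB(OC)[c:5]1[c:8](Cl)[cH:4][cH:9][cH:7][cH:10]1`

The two reactions shown share their class: either one, taken from left to right as drawn, is a retro-Diels-Alder loss of carbon dioxide from the bicyclic adduct of a 2-pyrone and an alkyne.

The trifluoromethyl member and the chloro member share one skeleton and one set of bond changes. Each has a single bicyclic molecule on the left-hand side: a six-membered carbon ring of C5, C10, C7, C9, C4 and C8, with a dimethoxyboryl group on C5, double bonds at C5-C10 and C4-C9, and a bridge that links C8 through the carbonyl carbon C2 and the oxygen O3 to C7. Each has two molecules on the right-hand side: carbon dioxide, built from C2, O3 and the carbonyl oxygen, and a benzene ring of the six ring carbons. Two bonds of the left-hand side are gone: C8-C2 and C7-O3 break. The right-hand side has no bond between atoms that were unbonded on the left. O3-C2 rises to a double bond. C5-C10 and C4-C9, drawn double on the left, and C8-C5, C8-C4, C9-C7 and C7-C10, drawn single there, are bonds of the benzene ring on the right.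

The one changed group stands on C8: a trifluoromethyl group in the trifluoromethyl member, a chlorine atom in the chloro member. On the left-hand side, C8 is an atom whose bond to C2 breaks, and it lies three bonds from C7 by either way round the ring. On the right-hand side, the group sits on C8 as a carbon of the benzene ring, next to C5, which bears the boron.

Lower means more negative or less positive, and a lower member is named only where the two differ by more than 1.0 kcal/mol; only the medium changes; the reaction energies stay electronic and at B3LYP-D3(BJ)/def2-SVP; the same structures, those optimised in the gas phase, are used in both media; a reaction energy is, for both members, the difference between the separate, relaxed molecules of the two sides, left-hand side subtracted from right-hand side.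

The trifluoromethyl member has a reaction energy of -48.1 kcal/mol in the gas phase, the chloro member one of -49.4 kcal/mol; the chloro member's reaction energy is the lower of the two, by 1.3 kcal/mol.

The reaction energies in a conductor-like polarizable continuum model of acetonitrile are -45.5 kcal/mol (the trifluoromethyl member) and -46.8 kcal/mol (the chloro member), so that the chloro member lies 1.3 kcal/mol lower.

The chloro member's reaction energy less the trifluoromethyl member's equals the energy of an exchange on paper, in which the chloro member's reaction runs forwards and the trifluoromethyl member's backwards.

The shifts from the gas phase to the conductor-like model of acetonitrile are +2.6 kcal/mol (the trifluoromethyl member) and +2.6 kcal/mol (the chloro member): the difference stays at -1.3 kcal/mol, the same to the tenth.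

Within the class (326 counted pairs from 245 reactions), a pair's difference changes by a median of 0.3 kcal/mol, against 3.1 kcal/mol for a reaction energy alone, both as sizes; in eight pairs out of ten the change is 0.5 kcal/mol or less; a lower member is named in the gas phase in 247 pairs; in the conductor-like model of acetonitrile that member stays lower in 234, gives way in none, and the call is too close in 13; this pair is part of that count.

On a further pair from this class, take the difference in the conductor-like model of acetonitrile to be its value in the gas phase: within 0.5 kcal/mol of that value eight times out of ten; of the 247 ranked pairs the ranking survives in 234; the 0.3 kcal/mol of a difference compares with 3.1 kcal/mol for a reaction energy on its own: at least double; agreement between the two settings is counted; the accuracy of the continuum model is a separate matter.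

The rule holds exactly here: the difference is the same to the tenth at both settings; the ranking is the same both times: the chloro member lies lower in the gas phase and in the conductor-like model of acetonitrile.

How often such an estimate holds was counted on some computed cases of the class; for further cases it may hold less often.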